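`CO/[CH:6]=[CH:8]/[CH:1]=[CH:2]/C.FC(F)(F)[CH:9]=[O:5]`

I start with the bonds. C6-C9 forms. C2-O5 forms. Those are the two new bonds. The rest is reshuffling inside the two partners. C8-C1 rises to a double bond. C6-C8 drops to a single bond. C1-C2 drops to a single bond. C9-O5 drops to a single bond.

Now the molecules. The diene is `CO/[CH:6]=[CH:8]/[CH:1]=[CH:2]/C`. It carries a methoxy group on C6 and a methyl group on C2. The aldehyde is `FC(F)(F)[CH:9]=[O:5]`, with the trifluoromethyl group on C9. I join the ends and get `CO[C@@H:6]1[CH:8]=[CH:1][C@H:2](C)[O:5][C@H:9]1C(F)(F)F`. C9 sits next to C6 and O5 sits next to C2. At the saddle point the reacting atoms form a ring of six atoms, and the shape is exo.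

I need a convention for what comes next. Here energies are given in electronic energy at B3LYP-D3(BJ)/def2-SVP in the gas phase, unless something else is named, and a barrier is counted from the separated molecules. The saddle point and the minima on both sides were optimised at that level. Every other level is a single point on those structures.

What is open? How much does the barrier differ when I change only the level? Which way does each change go?

I take the shifts one by one, beginning with the same method and another basis set. In the calculation, going from B3LYP-D3(BJ)/def2-SVP to B3LYP-D3(BJ)/def2-TZVP//B3LYP-D3(BJ)/def2-SVP, in electronic energy in the gas phase, raises the barrier, counted from the separated molecules, by 5.0 kcal/mol.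

Next I keep the basis set of the geometries and change the method. Here going from B3LYP-D3(BJ)/def2-SVP to PBE0-D3(BJ)/def2-SVP//B3LYP-D3(BJ)/def2-SVP, in electronic energy in the gas phase, lowers the barrier, counted from the separated molecules, by 1.3 kcal/mol.

Same basis set again, another method. For this one, going from B3LYP-D3(BJ)/def2-SVP to ωB97X-D/def2-SVP//B3LYP-D3(BJ)/def2-SVP, in electronic energy in the gas phase, raises the barrier, counted from the separated molecules, by 4.3 kcal/mol.

Now the two levels where both parts of the name differ. For one of them, going from B3LYP-D3(BJ)/def2-SVP to M06-2X/6-311+G(d,p)//B3LYP-D3(BJ)/def2-SVP, in electronic energy in the gas phase, raises the barrier, counted from the separated molecules, by 4.4 kcal/mol.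

For the other, going from B3LYP-D3(BJ)/def2-SVP to ωB97M-V/def2-TZVP//B3LYP-D3(BJ)/def2-SVP, in electronic energy in the gas phase, raises the barrier, counted from the separated molecules, by 6.7 kcal/mol.

That covers the shifts. How high is the barrier itself at each level? As computed, with the saddle point and the minima on both sides kept as optimised at B3LYP-D3(BJ)/def2-SVP, the barrier in electronic energy above the separated molecules in the gas phase comes to 13.1 kcal/mol at B3LYP-D3(BJ)/def2-SVP, 18.0 kcal/mol at B3LYP-D3(BJ)/def2-TZVP, 17.5 kcal/mol at M06-2X/6-311+G(d,p), 11.7 kcal/mol at PBE0-D3(BJ)/def2-SVP, 19.7 kcal/mol at ωB97M-V/def2-TZVP and 17.3 kcal/mol at ωB97X-D/def2-SVP.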